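How high is the barrier of this step, and how much does that number shift from one level of theory to another?

Two bonds have to be made in `CC[C:6]#[N+:3][O-:5].CCO[C:8](C)=[CH2:4]>>CCO[C@:8]1(C)[C:6](CC)=[N:3][O:5][CH2:4]1`: C6-C8 and O5-C4. Nothing is drawn as breaking outright, yet the drawing changes elsewhere: C8-C4 drops to a single bond, and C6-N3, triple on the left, is double on the right. The step drawn here, read from left to right, is a 1,3-dipolar cycloaddition of a nitrile oxide to an alkene.

Read the two molecules atom by atom. C6 carries an ethyl group and is bonded to N3, which is bonded to O5, so C6, N3 and O5 form one chain, with a positive charge on N3 and a negative charge on O5. In the other molecule, C8 carries an ethoxy group and a methyl group, and C4 is the methylene end of its double bond. Join C6 to C8 and O5 to C4, and the product has a ring of five atoms: C8, C6, N3, O5 and C4, with both formal charges gone.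

Now the energy of that change. The saddle point and the minima on both sides were optimised at B3LYP-D3(BJ)/def2-SVP, and each other level here is a single point on those geometries. The setting, unless another is named: electronic energy, B3LYP-D3(BJ)/def2-SVP, the gas phase, with a barrier measured from the separated molecules. What happens to the barrier on moving to another level? And how high does it then stand at each one?

Begin with the two levels that share a basis set. In electronic energy in the gas phase, the change from B3LYP-D3(BJ)/def2-SVP to B3LYP/6-31G(d)//B3LYP-D3(BJ)/def2-SVP raises the barrier, counted from the separated molecules, by 7.9 kcal/mol. With the other of that pair, in electronic energy in the gas phase, the change from B3LYP-D3(BJ)/def2-SVP to M06-2X/6-31G(d)//B3LYP-D3(BJ)/def2-SVP raises the barrier, counted from the separated molecules, by 3.2 kcal/mol. Two levels remain. In electronic energy in the gas phase, the change from B3LYP-D3(BJ)/def2-SVP to ωB97M-V/def2-TZVP//B3LYP-D3(BJ)/def2-SVP raises the barrier, counted from the separated molecules, by 5.8 kcal/mol. For the remaining level, in electronic energy in the gas phase, the change from B3LYP-D3(BJ)/def2-SVP to ωB97X-D/6-311+G(d,p)//B3LYP-D3(BJ)/def2-SVP raises the barrier, counted from the separated molecules, by 5.6 kcal/mol.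

With the shifts in hand, turn to the barriers themselves. The barrier in electronic energy above the separated molecules in the gas phase, always with the saddle point and the minima on both sides as optimised at B3LYP-D3(BJ)/def2-SVP, comes to 15.6 kcal/mol at B3LYP-D3(BJ)/def2-SVP, 23.5 kcal/mol at B3LYP/6-31G(d), 18.8 kcal/mol at M06-2X/6-31G(d), 21.4 kcal/mol at ωB97M-V/def2-TZVP and 21.2 kcal/mol at ωB97X-D/6-311+G(d,p).

Now the whole step, from the separate reactants to the ring of the product. Starting from the level of the geometries, the calculation arrives at a reaction energy of -36.5 kcal/mol at B3LYP-D3(BJ)/def2-SVP in the gas phase, in electronic energy, between the separate, relaxed molecules of the two sides. The two levels that share a basis set give a reaction energy of -32.1 kcal/mol at B3LYP/6-31G(d)//B3LYP-D3(BJ)/def2-SVP in the gas phase, in electronic energy, between the separate, relaxed molecules of the two sides and a reaction energy of -46.5 kcal/mol at M06-2X/6-31G(d)//B3LYP-D3(BJ)/def2-SVP in the gas phase, in electronic energy, between the separate, relaxed molecules of the two sides. The remaining two levels give a reaction energy of -42.8 kcal/mol at ωB97M-V/def2-TZVP//B3LYP-D3(BJ)/def2-SVP in the gas phase, in electronic energy, between the separate, relaxed molecules of the two sides and a reaction energy of -40.2 kcal/mol at ωB97X-D/6-311+G(d,p)//B3LYP-D3(BJ)/def2-SVP in the gas phase, in electronic energy, between the separate, relaxed molecules of the two sides.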